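The forecaster had the drawings of the two molecules, the bonds that change, the level, the medium and the question asked. It had no number from the calculation. The step is drawn as `COC(=O)[c:6]1c(=O)o[cH:9][cH:3][cH:5]1.C/[CH:7]=[CH:1]/[N+](=O)[O-]>>COC(=O)[C@@:6]12C(=O)O[C@@H:9]([CH:3]=[CH:5]1)[C@H:1]([N+](=O)[O-])[C@H:7]2C`.

The step drawn here, read from left to right, is a Diels-Alder reaction of a 2-pyrone with an alkene.

Partner A is `COC(=O)[c:6]1[cH:5][cH:3][cH:9]oc1=O`, which bears C3, C5, C6 and C9, and partner B is `C/[CH:7]=[CH:1]/[N+](=O)[O-]`, which bears C1 and C7. On the first ring, C6 carries the ester group and stands next to the lactone carbonyl carbon, and C9 is bonded to the ring oxygen. On the alkene, C1 carries the nitro group and C7 carries the methyl group. The drawing shows two bonds forming, C6-C7 and C9-C1. C5-C3 rises to a double bond, while C6-C5, C3-C9 and C7-C1 each drop to a single bond.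

What would somebody holding only these drawings make of the cost? The forecaster reasoned that the ester group and the lactone would pull density out of the ring of partner A. It reasoned that the nitro group would pull density out of the alkene of partner B. With no clear donor on either side, the orbital gap should be wide. The forecaster thought that partner A would also pay for the loss of its ring stabilisation. The forecaster concluded that both costs would push up the barrier above the complex.

And the two new bonds? C6-C7 should stay long at the transition state, since it would make a quaternary centre from the carbon with the ester group and the carbon with the methyl group. The forecaster expected a mismatch of polarity at that end to keep the bond long as well, but was mistaken about the polarity: C6 is the more nucleophilic end of the diene and C7 the electrophilic end of the alkene, so the two are matched. C9-C1 should be the shorter of the two, since that end would be the freer one. The forecaster pictured a transition state near the midpoint of bond formation, with both bonds still above their product lengths.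

How long is the first of these bonds in the computed saddle structure? The calculation finds a C6-C7 distance of 2.21 Å at the transition state, and the forecast of 2.50 Å for C6-C7 came out 0.29 Å too long. The product end of the path has a C6-C7 distance of 1.57 Å at the product end of the path.

What of the other bond? The optimised structure has a C9-C1 distance of 2.16 Å at the transition state. The forecast of 2.15 Å for C9-C1 came out 0.01 Å too short, which counts as a hit. The product end of the path has a C9-C1 distance of 1.54 Å at the product end of the path. C9-C1 at the transition state, 2.16 Å, is shorter than C6-C7, 2.21 Å.

What does the transition state look like? By bond order is meant the Wiberg bond order in the IAO basis, by charge the IAO charge, at B3LYP-D3(BJ)/def2-SVP. The two new bonds stand at a bond order of 0.38 for C6-C7 at the transition state and a bond order of 0.39 for C9-C1. Within the ring of partner A the structure has a bond order of 1.54 for C5-C3, a bond order of 1.28 for C6-C5 and a bond order of 1.30 for C3-C9. Partner B has a bond order of 1.38 for C7-C1. C6-C7 has covered 41% of the way to its product bond order, and C9-C1 has covered 40% of the way to its product bond order. C6-C7 and C9-C1 are about equally far along at the transition state, with a synchronicity of 0.99 at the transition state. The blind forecast that the transition state would be central holds: the transition state is central. The path has a single stage.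

What does it cost to reach this structure? Energies are given in electronic energy at ωB97M-V/def2-TZVP//B3LYP-D3(BJ)/def2-SVP in the gas phase, unless something else is named, and a barrier is counted from the complex of the two partners. On the cost of reshaping, the electronic distortion energy of partner A at B3LYP-D3(BJ)/def2-SVP in the gas phase, 23.0 kcal/mol, is larger than that of partner B, 14.5 kcal/mol. Against it stands an electronic interaction energy of -22.9 kcal/mol between the two distorted partners at the transition state at B3LYP-D3(BJ)/def2-SVP in the gas phase. The step as a whole comes with a reaction energy in electronic energy between the minima at the two ends of the path at ωB97M-V/def2-TZVP//B3LYP-D3(BJ)/def2-SVP in the gas phase that comes to -22.6 kcal/mol.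

How high, then, is the barrier? With the saddle point and the minima on both sides kept as optimised at B3LYP-D3(BJ)/def2-SVP, the barrier in electronic energy above the complex of the two partners in the gas phase comes to 24.8 kcal/mol at B3LYP-D3(BJ)/def2-SVP, 30.2 kcal/mol at B3LYP/6-31G(d), 27.3 kcal/mol at B3LYP-D3(BJ)/def2-TZVP, 24.1 kcal/mol at M06-2X/6-31G(d) and 26.6 kcal/mol at ωB97M-V/def2-TZVP. The blind forecast of 27.0 kcal/mol for the barrier in electronic energy above the complex of the two partners at ωB97M-V/def2-TZVP//B3LYP-D3(BJ)/def2-SVP in the gas phase came out 0.4 kcal/mol too high, which counts as a hit.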